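How high is the barrier of this step, and how does its number depend on the starting point of the count, the level of theory and the medium?

In `Br[C:5]([CH:4]=[CH2:3])=[CH2:2].Fc1cccc([CH:8]=[O:9])c1>>Fc1cccc([C@@H:8]2[CH2:2][C:5](Br)=[CH:4][CH2:3][O:9]2)c1`, a bromine sits on C5, next to the methylene end C2, and the other methylene end C3 stands on C4. The carbonyl carbon C8 bears a hydrogen and the fluorinated aryl ring, and O9 is the carbonyl oxygen. The step drawn here, read from left to right, is a hetero-Diels-Alder reaction of a diene with a heterodienophile. C2-C8 and C3-O9 are the two new bonds, and they close a ring of six atoms. C8-O9 drops to a single bond, as do C2-C5 and C4-C3, and C5-C4 rises to a double bond.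

From the structures one would expect a difficult step. The forecaster reasoned that the strong, polar carbon-oxygen pi bond made the aldehyde a poor dienophile. The bromine on C5 would give little activation, and the fluorine on the ring should help the aldehyde carbon only modestly. The barrier should stand above that of an all-carbon reaction with an activated dienophile. For the reaction energy the forecaster reasoned that trading two pi bonds for two single bonds would release energy. It thought that the carbon-oxygen pi bond would give back less than in the all-carbon case. The step should still run downhill.

For what follows, unless something else is named, an energy here is an electronic energy at ωB97M-V/def2-TZVP on geometries from B3LYP-D3(BJ)/def2-SVP in the gas phase and a barrier is counted from the separated molecules. The transition state computed for this step is the exo one; the endo one lies lower in energy. The calculation yields a barrier of 25.6 kcal/mol at ωB97M-V/def2-TZVP//B3LYP-D3(BJ)/def2-SVP in the gas phase, in electronic energy, above the separated molecules. The blind forecast of 30.0 kcal/mol for the barrier in electronic energy above the separated molecules at ωB97M-V/def2-TZVP//B3LYP-D3(BJ)/def2-SVP in the gas phase proved 4.4 kcal/mol too high.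

The separated molecules are one zero for the count, and the complex of the two partners offers a second. That zero brings a barrier of 29.0 kcal/mol at ωB97M-V/def2-TZVP//B3LYP-D3(BJ)/def2-SVP in the gas phase, in electronic energy, above the complex of the two partners. The gap between the two zeros has its own number. Counted from the complex of the two partners the barrier in electronic energy at B3LYP-D3(BJ)/def2-SVP in the gas phase is 5.1 kcal/mol higher than counted from the separated molecules. One caution: in a basis of this size each partner borrows the other's basis functions once the two are close, which lowers the complex and the transition state by a few kcal/mol against the separated molecules (basis-set superposition).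

Now the structures stay fixed and only the level of theory changes. The barrier in electronic energy above the separated molecules in the gas phase, always with the saddle point and the minima on both sides as optimised at B3LYP-D3(BJ)/def2-SVP, comes to 20.4 kcal/mol at B3LYP-D3(BJ)/def2-SVP, 27.5 kcal/mol at B3LYP/6-31G(d), 20.4 kcal/mol at PBE0-D3(BJ)/def2-TZVP and 25.6 kcal/mol at ωB97M-V/def2-TZVP. Each of the other levels can also be set against the level of the geometries. From B3LYP-D3(BJ)/def2-SVP to B3LYP/6-31G(d)//B3LYP-D3(BJ)/def2-SVP the barrier, counted from the separated molecules, rises by 7.1 kcal/mol; both barriers are in electronic energy in the gas phase. Meanwhile, from B3LYP-D3(BJ)/def2-SVP to PBE0-D3(BJ)/def2-TZVP//B3LYP-D3(BJ)/def2-SVP the barrier, counted from the separated molecules, moves by 0.0 kcal/mol: the two values count as about the same; both barriers are in electronic energy in the gas phase.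

The medium comes last. Going from the gas phase to a conductor-like polarizable continuum model of acetonitrile at B3LYP-D3(BJ)/def2-SVP, in electronic energy, raises the barrier, counted from the separated molecules, by 1.2 kcal/mol. Its companion model gives a second entry for the same solvent. Going from the gas phase to the SMD (solvation model based on density) continuum model of acetonitrile at B3LYP-D3(BJ)/def2-SVP, in electronic energy, moves the barrier, counted from the separated molecules, by 0.4 kcal/mol: the two values count as about the same. The other solvent follows in the same two models. Going from the gas phase to a conductor-like polarizable continuum model of toluene at B3LYP-D3(BJ)/def2-SVP, in electronic energy, moves the barrier, counted from the separated molecules, by 0.6 kcal/mol: the two values count as about the same. Likewise, going from the gas phase to the SMD (solvation model based on density) continuum model of toluene at B3LYP-D3(BJ)/def2-SVP, in electronic energy, moves the barrier, counted from the separated molecules, by 0.4 kcal/mol: the two values count as about the same.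

The step leads to the dihydropyran ring of the product. The two sides show a -26.0 kcal/mol reaction energy at ωB97M-V/def2-TZVP//B3LYP-D3(BJ)/def2-SVP in the gas phase, in electronic energy, between the separate, relaxed molecules of the two sides. The blind forecast of -16.0 kcal/mol for the reaction energy in electronic energy between the separate, relaxed molecules of the two sides at ωB97M-V/def2-TZVP//B3LYP-D3(BJ)/def2-SVP in the gas phase proved 10.0 kcal/mol too high. The path has a -22.6 kcal/mol reaction energy at ωB97M-V/def2-TZVP//B3LYP-D3(BJ)/def2-SVP in the gas phase, in electronic energy, between the minima at the two ends of the path. It also has a -19.2 kcal/mol reaction energy at B3LYP-D3(BJ)/def2-SVP in the gas phase, in electronic energy, between the minima at the two ends of the path.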